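Starting from `CN(C)C(=O)C1CC[C:7](=[O+:9][O-:3])CC1>>CN(C)C(=O)C1CC[C:7]2(CC1)[O:9][O:3]2`, how far has the new bond at C7 got at the transition state, and how high is the barrier?

As drawn, from left to right, this step is a closure of a carbonyl oxide to a dioxirane.

The reactant has a six-membered carbon ring. One ring carbon bears the dimethylamide group, and the ring carbon opposite it is C7, flanked by two methylene groups. C7 is drawn with a double bond to O9, which bears a formal positive charge, and O9 carries O3, which bears a formal negative charge. The product has no formal charges, and its new three-membered ring of one carbon and two oxygens shares a single carbon with the six-membered ring. The two oxygens stay bonded to each other in both drawings. Exactly one bond forms: C7-O3. C7-O9 drops to a single bond. In the drawing, every bond of the dimethylamide group stays as it is.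

Three things are open. How close has O3 come to C7 at the saddle point? How much bond order do C7-O3 and C7-O9 each have there? And how do the charges on the two atoms of the new bond respond?

For the distance, the optimised saddle point has a C7-O3 distance of 2.04 Å at the transition state, set against a C7-O3 distance of 1.39 Å at the product end of the path.

By bond order is meant the Wiberg bond order in the IAO basis, by charge the IAO charge, at B3LYP-D3(BJ)/def2-SVP. In these terms the saddle point carries a bond order of 0.32 for C7-O3 at the transition state and a bond order of 1.36 for C7-O9. C7-O3 has made 5% of its change in bond order. The saddle point is early, and along the path the bonds change in one stage.

Now the charges on the new bond's two atoms. O3 goes from a charge of -0.48 e on O3 at the reactant end of the path to a charge of -0.46 e on O3 at the transition state. C7 goes from a charge of 0.30 e on C7 at the reactant end of the path to a charge of 0.43 e on C7 at the transition state.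

What remains is the energy of the closure. The setting, unless another is named: electronic energy, ωB97M-V/def2-TZVP//B3LYP-D3(BJ)/def2-SVP, the gas phase, with a barrier measured from the reactant at its lowest located minimum. For the climb to the saddle point, the calculation gives a 20.8 kcal/mol barrier at ωB97M-V/def2-TZVP//B3LYP-D3(BJ)/def2-SVP in the gas phase, in electronic energy, above the reactant at its lowest located minimum.

What becomes of the height once a continuum surrounds the molecule? The barrier, counted from the reactant at its lowest located minimum, moves by 0.4 kcal/mol on the way from the gas phase into the SMD (solvation model based on density) continuum model of acetonitrile, at B3LYP-D3(BJ)/def2-SVP, in electronic energy: the two values count as about the same.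

Where does the step end? The closed ring stands at a -25.3 kcal/mol reaction energy at ωB97M-V/def2-TZVP//B3LYP-D3(BJ)/def2-SVP in the gas phase, in electronic energy, between the reactant and the product, each at its lowest located minimum.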